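Which bonds change in the step drawn here, and how does this step stand within its class?

As drawn in `CC(=O)c1ccc([C@H:5]2[CH:1]=[CH:8][CH2:7][C:6](=O)[O:4]2)cc1>>CC(=O)c1ccc(/[CH:5]=[CH:1]/[CH:8]=[CH2:7])cc1.O=[C:6]=[O:4]`, C5 carries a hydrogen, a para-acetylphenyl ring and the ring oxygen O4, C6 carries a carbonyl oxygen as well as O4, and C7 is a methylene group between C6 and the alkene carbon C8.

As drawn, from left to right, this step is a retro-hetero-Diels-Alder loss of carbon dioxide from a 3,6-dihydro-2-pyranone to a diene.

The reactant `CC(=O)c1ccc([C@H:5]2[CH:1]=[CH:8][CH2:7][C:6](=O)[O:4]2)cc1` has a six-membered ring of five carbon atoms and one oxygen atom, and the ring carbon that bears the aryl group is a stereocentre. On the other side stand two separate molecules. The first, `[CH2:7]=[CH:8]/[CH:1]=[CH:5]/c1ccc(C(C)=O)cc1`, is a chain of four carbon atoms, C5, C1, C8 and C7, with the aryl ring on C5 and a methylene end at C7, and its double bond at C5 is drawn trans. The second, `O=[C:6]=[O:4]`, is carbon dioxide, with C6 at its centre and O4 as one of its two oxygen atoms.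

Two bonds break: C7-C6 and C5-O4. No bond appears between atoms that are unbonded in the reactant. C1-C5 rises to a double bond. C7-C8 rises to a double bond. O4-C6 rises to a double bond. The ring alkene C8-C1 drops to a single bond, and it becomes the central link of the diene.

The geometries come from B3LYP-D3(BJ)/def2-SVP and stay the same at both levels; the comparison is of electronic energies in the gas phase; each reaction energy is taken between the separate, relaxed molecules of the two sides. This step's reaction energy is -4.3 kcal/mol at B3LYP-D3(BJ)/def2-SVP and -10.3 kcal/mol at B3LYP-D3(BJ)/def2-TZVP, a shift of -6.0 kcal/mol. For this class (492 counted steps), the median shift is -6.4 kcal/mol, with eight of ten between -7.1 kcal/mol and -5.9 kcal/mol; this step is among those counted and lies inside that span. For a further step of this class, the estimate of the reaction energy at B3LYP-D3(BJ)/def2-TZVP is the value at B3LYP-D3(BJ)/def2-SVP less 6.4 kcal/mol, allowing 0.7 kcal/mol, as far as that span reaches from the median; what the margin covers is the shift's spread among the counted steps, not the error of either level. Worked on this step, -4.3 kcal/mol less 6.4 kcal/mol makes -10.7 kcal/mol, against -10.3 kcal/mol at B3LYP-D3(BJ)/def2-TZVP; the difference, 0.4 kcal/mol, is inside the margin.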